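The reactant is `CO[C@@:10]12[CH:4]=[CH:5][C@@H:9]([O:3][C:1]1=O)[C:7](SC)=[CH:8]2`. C10 carries a methoxy group and is bonded to the carbonyl carbon C1. C9 carries one hydrogen and the oxygen O3, and its neighbour C7 bears a methylthio group. C7 is joined by a double bond to C8, which is bonded to C10. On the other side, the double bond between C4 and C5 links the same two atoms, C10 and C9.

Drawn as one step, the change is `CO[C@@:10]12[CH:4]=[CH:5][C@@H:9]([O:3][C:1]1=O)[C:7](SC)=[CH:8]2>>CO[c:10]1[cH:4][cH:5][cH:9][c:7](SC)[cH:8]1.O=[C:1]=[O:3]`. The step drawn here, read from left to right, is a retro-Diels-Alder loss of carbon dioxide from the bicyclic adduct of a 2-pyrone and an alkyne. Two bonds break, C10-C1 and C9-O3. The atoms C1 and O3 leave in `O=C=O`, and the ring left behind is `COc1cccc(SC)c1`, which keeps the methoxy and methylthio groups.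

How high is the saddle point between these two ends? A height needs a convention: barriers are counted from the reactant at its lowest located minimum; unless something else is named they are given in electronic energy, in the gas phase, at ωB97M-V/def2-TZVP//B3LYP-D3(BJ)/def2-SVP. For this step the calculation finds a barrier in electronic energy above the reactant at its lowest located minimum at ωB97M-V/def2-TZVP//B3LYP-D3(BJ)/def2-SVP in the gas phase that comes to 19.8 kcal/mol.

Does that figure stay put when the kind of energy changes? Zero-point energy is the vibrational energy that a molecule keeps even in its lowest vibrational state. Counting that term, the step shows a barrier in electronic energy with zero-point energy above the reactant at its lowest located minimum at ωB97M-V/def2-TZVP//B3LYP-D3(BJ)/def2-SVP in the gas phase that comes to 18.3 kcal/mol. Enthalpy comes next, with a barrier in enthalpy above the reactant at its lowest located minimum at ωB97M-V/def2-TZVP//B3LYP-D3(BJ)/def2-SVP in the gas phase that comes to 18.3 kcal/mol. Free energy brings a barrier in free energy (harmonic, 1 atm) above the reactant at its lowest located minimum at ωB97M-V/def2-TZVP//B3LYP-D3(BJ)/def2-SVP in the gas phase that comes to 18.4 kcal/mol. A separate treatment of the low modes gives a barrier in free energy (low modes after Grimme, 1 atm) above the reactant at its lowest located minimum at ωB97M-V/def2-TZVP//B3LYP-D3(BJ)/def2-SVP in the gas phase that comes to 18.3 kcal/mol.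

What happens when the standard state is changed? The harmonic treatment then gives a barrier in free energy (harmonic, 1 M) above the reactant at its lowest located minimum at ωB97M-V/def2-TZVP//B3LYP-D3(BJ)/def2-SVP in the gas phase that comes to 18.4 kcal/mol. The treatment of the low modes gives a barrier in free energy (low modes after Grimme, 1 M) above the reactant at its lowest located minimum at ωB97M-V/def2-TZVP//B3LYP-D3(BJ)/def2-SVP in the gas phase that comes to 18.3 kcal/mol.

The same passage can be traced at the level that supplied the geometries. There, going from electronic energy to electronic energy with zero-point energy at B3LYP-D3(BJ)/def2-SVP in the gas phase lowers the barrier, counted from the reactant at its lowest located minimum, by 1.5 kcal/mol. At that level too, going from electronic energy to free energy (harmonic, 1 M) at B3LYP-D3(BJ)/def2-SVP in the gas phase lowers the barrier, counted from the reactant at its lowest located minimum, by 1.4 kcal/mol.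

What happens if the geometries stay fixed and only the level of the energy changes? For this saddle point, on the geometries optimised at B3LYP-D3(BJ)/def2-SVP, the saddle point's and those of the minima on both sides, the barrier in electronic energy above the reactant at its lowest located minimum in the gas phase comes to 14.6 kcal/mol at B3LYP-D3(BJ)/def2-SVP, 20.4 kcal/mol at M06-2X/6-31G(d), 17.8 kcal/mol at PBE0-D3(BJ)/def2-SVP, 18.2 kcal/mol at ωB97X-D/6-311+G(d,p) and 19.8 kcal/mol at ωB97M-V/def2-TZVP.

Each of the other levels can now be held against the level of the geometries. To begin with, set against B3LYP-D3(BJ)/def2-SVP, M06-2X/6-31G(d)//B3LYP-D3(BJ)/def2-SVP raises the barrier, counted from the reactant at its lowest located minimum, by 5.8 kcal/mol, both in electronic energy in the gas phase. Next, set against B3LYP-D3(BJ)/def2-SVP, PBE0-D3(BJ)/def2-SVP//B3LYP-D3(BJ)/def2-SVP raises the barrier, counted from the reactant at its lowest located minimum, by 3.2 kcal/mol, both in electronic energy in the gas phase. And for the last of the three, set against B3LYP-D3(BJ)/def2-SVP, ωB97X-D/6-311+G(d,p)//B3LYP-D3(BJ)/def2-SVP raises the barrier, counted from the reactant at its lowest located minimum, by 3.6 kcal/mol, both in electronic energy in the gas phase.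

Where does the step lead once the carbon dioxide has gone?

The step has a reaction energy in electronic energy between the minima at the two ends of the path at ωB97M-V/def2-TZVP//B3LYP-D3(BJ)/def2-SVP in the gas phase that comes to -50.3 kcal/mol. The path also shows a reaction energy in electronic energy between the minima at the two ends of the path at B3LYP-D3(BJ)/def2-SVP in the gas phase that comes to -56.6 kcal/mol.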